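The forecaster in this case had the structures of the two molecules, the bonds that change, the level of theory, the medium and the question asked. It had no number from the calculation, neither an energy nor a distance nor a charge. What lay before it was this reaction: `CO[c:2]1o[cH:1][cH:3][cH:4]1.CCOC[CH:5]=[O:7]>>CCOC[C@H:5]1[C@H:1]2O[C@:2](OC)([CH:4]=[CH:3]2)[O:7]1`. As drawn, from left to right, this step is a hetero-Diels-Alder reaction of a diene with a heterodienophile. Partner A is `CO[c:2]1[cH:4][cH:3][cH:1]o1`, which bears C1, C2, C3 and C4, and partner B is `CCOC[CH:5]=[O:7]`, which bears C5 and O7.

In the drawn structures, C1 and C2 are the two ring carbons joined to the ring oxygen of partner A, and C2 also carries the methoxy group. C3 and C4 complete the five-membered ring. In partner B, C5 is the carbonyl carbon, O7 is the carbonyl oxygen, and the ethoxymethyl group stands on C5. Two bonds form, C1-C5 and C2-O7. In the product the ring oxygen of partner A bridges C1 and C2. C3-C4 rises to a double bond. C1-C3 drops to a single bond, C4-C2 drops to a single bond and C5-O7 drops to a single bond.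

From these structures the forecaster reasoned toward a barrier. It reasoned that the ring of partner A would give up its ring stabilisation in this step. The forecaster argued that this loss would push the barrier upward compared with an ordinary diene. The forecaster judged the methoxy group on C2 to be the controlling substituent. It reasoned that this group would raise the electron density mainly at the remote terminus C1. The forecaster expected C1 to attack the electrophilic carbonyl carbon C5 as the nucleophilic end. The same group should stabilise positive character at C2, and C2 should then tolerate a long bond to O7 that had barely formed. The forecaster pictured a polarised transition state with C1-C5 advanced and C2-O7 still long. It concluded that the saddle point would be central overall because the two forming bonds would differ in progress and only part of the ring stabilisation would be lost there. From the same reasoning the forecaster inferred a figure for each forming bond and a figure for the barrier.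

The calculation locates a transition state with a C1-C5 distance of 1.81 Å at the transition state. The forecast of 2.05 Å for C1-C5 was 0.24 Å too long. Next on the path comes a C1-C5 distance of 1.57 Å at the product end of the path. The carbon-oxygen contact in the same optimised structure shows a C2-O7 distance of 2.19 Å at the transition state. The forecast of 2.50 Å for C2-O7 was 0.31 Å too long. Its closing value is a C2-O7 distance of 1.46 Å at the product end of the path.

A second view of this structure comes from its electrons. Bond orders are Wiberg bond orders in the IAO basis and charges are IAO charges, at B3LYP-D3(BJ)/def2-SVP. How far has each bond come at the saddle point? The structure carries C1-C5 with a bond order of 0.62 at the transition state and C2-O7 with a bond order of 0.23. Around the ring of partner A it has C3-C4 with a bond order of 1.62, C1-C3 with a bond order of 1.18 and C4-C2 with a bond order of 1.20. The carbonyl of partner B stands at C5-O7 with a bond order of 1.34. C1-C5 has made 66% of its change in bond order, and C2-O7 has made 26% of its change in bond order. On average the two forming bonds stand at 46% of their change in bond order. As to the position of this structure on the path, the blind forecast that the transition state would be central holds: this is a central transition state. The path has a single stage.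

Charge passes between the partners on the way to this point. Partner A has given up 0.38 e of charge at the transition state, and partner B has taken up 0.38 e of charge at the transition state. Within partner B, the carbonyl carbon runs from a charge of 0.26 e on C5 at the reactant end of the path to a charge of 0.14 e on C5 at the transition state. The carbonyl oxygen runs from a charge of -0.39 e on O7 at the reactant end of the path to a charge of -0.57 e on O7 at the transition state. The frontier orbitals of the separate partners belong beside these charges. Partner A has the HOMO of partner A at -5.5 eV at B3LYP-D3(BJ)/def2-SVP and the LUMO of partner A at 0.7 eV at B3LYP-D3(BJ)/def2-SVP. Partner B has the HOMO of partner B at -6.9 eV at B3LYP-D3(BJ)/def2-SVP and the LUMO of partner B at -1.0 eV at B3LYP-D3(BJ)/def2-SVP. The gap from the HOMO of partner B to the LUMO of partner A at B3LYP-D3(BJ)/def2-SVP, 7.5 eV, is larger than the gap from the HOMO of partner A to the LUMO of partner B at B3LYP-D3(BJ)/def2-SVP, 4.5 eV.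

That leaves the energy of the step. The setting, unless another is named: electronic energy, ωB97X-D/def2-TZVP//B3LYP-D3(BJ)/def2-SVP, the gas phase, with a barrier measured from the separated molecules. Across the step as a whole, the calculation arrives at a reaction energy that comes to -1.6 kcal/mol between the separate, relaxed molecules of the two sides, in electronic energy at ωB97X-D/def2-TZVP//B3LYP-D3(BJ)/def2-SVP in the gas phase. The climb to the saddle point comes out as a barrier of 17.5 kcal/mol above the separated molecules, in electronic energy at ωB97X-D/def2-TZVP//B3LYP-D3(BJ)/def2-SVP in the gas phase. The blind forecast of 24.0 kcal/mol for the barrier in electronic energy above the separated molecules at ωB97X-D/def2-TZVP//B3LYP-D3(BJ)/def2-SVP in the gas phase was 6.5 kcal/mol too high.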